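The bonds to make and break come straight off the drawing: `C[C:2](/[CH:1]=[CH:6]/C1CC1)=[N+:4]=[N-:7]>>C[C:2]1=[CH:1][C@H:6](C2CC2)[N:7]=[N:4]1`. C6-N7 forms, and that is the one new bond. C6-C1 drops to a single bond. C2-N4 drops to a single bond as well. C1-C2 rises to a double bond. The methyl group stands on C2 and the cyclopropyl group on C6, and the product carries both on its new ring. That five-membered ring holds its two nitrogens side by side.

The step drawn here, read from left to right, is a 1,5-electrocyclisation of a vinyldiazo compound to a 3H-pyrazole.

Anyone planning this step wants one figure for the barrier, yet a single saddle point can be quoted with several figures, all correct. How high is the climb in plain electronic energy? What happens to that figure when vibrations and heat enter the count? Does the treatment of low modes or the standard state change what goes in the notebook?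

Start from the plain electronic energy. The level is ωB97M-V/def2-TZVP//B3LYP-D3(BJ)/def2-SVP in the gas phase, the energies are given in electronic energy and a barrier is counted from the reactant at its lowest located minimum, unless something else is named. The calculation finds a 24.0 kcal/mol barrier in electronic energy above the reactant at its lowest located minimum at ωB97M-V/def2-TZVP//B3LYP-D3(BJ)/def2-SVP in the gas phase for reaching this saddle point.

Zero-point energy is the vibrational energy that a molecule keeps even at absolute zero. Counting it in, the step shows a 22.9 kcal/mol barrier in electronic energy with zero-point energy above the reactant at its lowest located minimum at ωB97M-V/def2-TZVP//B3LYP-D3(BJ)/def2-SVP in the gas phase. Next in line comes enthalpy, with a 22.3 kcal/mol barrier in enthalpy above the reactant at its lowest located minimum at ωB97M-V/def2-TZVP//B3LYP-D3(BJ)/def2-SVP in the gas phase. Free energy comes after that, and with the harmonic treatment the step carries a 23.7 kcal/mol barrier in free energy (harmonic, 1 atm) above the reactant at its lowest located minimum at ωB97M-V/def2-TZVP//B3LYP-D3(BJ)/def2-SVP in the gas phase. Changing the treatment of the low modes, the computed figure is a 23.6 kcal/mol barrier in free energy (low modes after Grimme, 1 atm) above the reactant at its lowest located minimum at ωB97M-V/def2-TZVP//B3LYP-D3(BJ)/def2-SVP in the gas phase. And the shift on its own, counted from the bare electronic energy? At B3LYP-D3(BJ)/def2-SVP in the gas phase, free energy (low modes after Grimme, 1 atm) in place of electronic energy moves the barrier, counted from the reactant at its lowest located minimum, by 0.4 kcal/mol: the two values count as about the same.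

What remains is the standard state. The harmonic treatment there yields a 23.7 kcal/mol barrier in free energy (harmonic, 1 M) above the reactant at its lowest located minimum at ωB97M-V/def2-TZVP//B3LYP-D3(BJ)/def2-SVP in the gas phase. The treatment of the low modes after Grimme there yields a 23.6 kcal/mol barrier in free energy (low modes after Grimme, 1 M) above the reactant at its lowest located minimum at ωB97M-V/def2-TZVP//B3LYP-D3(BJ)/def2-SVP in the gas phase.

Where does the step lead? The step brings a reaction energy that comes to -16.0 kcal/mol in electronic energy between the minima at the two ends of the path at ωB97M-V/def2-TZVP//B3LYP-D3(BJ)/def2-SVP in the gas phase. The calculation also reports a reaction energy that comes to -7.2 kcal/mol in electronic energy between the minima at the two ends of the path at B3LYP-D3(BJ)/def2-SVP in the gas phase.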